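`N#C[C:4]#[N+:2][O-:8].C[C:7]1=[CH:5]CCC1=O>>C[C@@:7]12C(=O)CC[C@@H:5]1[C:4](C#N)=[N:2][O:8]2`

`N#C[C:4]#[N+:2][O-:8].N#C[C:7]1=[CH:5]CCC1=O>>N#C[C:4]1=[N:2][O:8][C@:7]2(C#N)C(=O)CC[C@H:5]12`

Each of the two reactions drawn here, read from left to right, is a 1,3-dipolar cycloaddition of a nitrile oxide to an alkene.

Same in both: the nitrile oxide. Its carbon, C4, carries a cyano group and is triply bonded to N2, which has the formal positive charge; N2 is bonded to O8, which has the formal negative charge. The other partner is a cyclopentenone in both cases: a five-membered carbon ring with a ketone and a ring double bond, C5-C7. C7 sits next to the ketone carbon, while C5 carries a hydrogen and is attached to a ring methylene.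

Bonds, for both reactions: C4-C5 forms and O8-C7 forms. Nothing is drawn as breaking. C5-C7 drops to a single bond, and C4-N2 is drawn as a double bond in the product.

The one change is the group on C7: a methyl group in the methyl member, a cyano group in the cyano member. That group stands directly on a reacting atom, the one that takes the new bond to O8.

Each product is bicyclic: a new ring of five atoms, C4, N2, O8, C7 and C5, fused to a cyclopentanone at C5 and C7. C4 keeps its cyano group, C5 keeps its hydrogen, and C7 ends up with four bonds to non-hydrogen atoms: O8, C5, the ketone carbon and the varied group.

A gap is called only where it is larger than 1.0 kcal/mol; every barrier below is an electronic energy in the gas phase; each structure is the one optimised at B3LYP-D3(BJ)/def2-SVP, whatever the level of its energy; the two barriers have the same kind of zero: the separated molecules.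

At B3LYP/def2-SVP, the methyl member has a barrier of 17.4 kcal/mol and the cyano member one of 19.1 kcal/mol; between the two lies a gap of 1.7 kcal/mol, the methyl member being the lower.

At B3LYP-D3(BJ)/def2-SVP the calculation gives 9.7 kcal/mol for the methyl member and 11.6 kcal/mol for the cyano member: the two lie 1.9 kcal/mol apart, and the methyl member has the lower barrier.

The methyl member's barrier moves by -7.7 kcal/mol from B3LYP/def2-SVP to B3LYP-D3(BJ)/def2-SVP, the cyano member's by -7.5 kcal/mol; the gap between the two, counted as the cyano member's barrier less the methyl member's, changes from +1.7 kcal/mol to +1.9 kcal/mol, by 0.2 kcal/mol.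

Across 781 counted pairs of 884 reactions in this class, barriers move by 7.6 kcal/mol in the median, gaps by 0.5 kcal/mol, each taken without its sign; in eight of ten pairs the gap moves by 1.2 kcal/mol at most; of the 420 pairs whose gap is called at B3LYP/def2-SVP, the order at B3LYP-D3(BJ)/def2-SVP is the same in 353, the reverse in 8 and too close to call in 59; this pair is one of those counted.

For a further pair of this class, the gap at B3LYP/def2-SVP carries over to B3LYP-D3(BJ)/def2-SVP as it is, within 1.2 kcal/mol in eight cases of ten; a barrier by itself moves by 7.6 kcal/mol in the median, at least twice as far as a gap (0.5 kcal/mol); the 1.2 kcal/mol comes from the spread of the gaps' moves and says nothing of the error of either level.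

For this pair the gap's move is 0.2 kcal/mol: within the 1.2 kcal/mol that covers eight cases of ten; the pair's order holds: the methyl member has the lower barrier at B3LYP/def2-SVP and at B3LYP-D3(BJ)/def2-SVP.

How often such an estimate holds was counted on some computed cases of the class; for further cases it may hold less often.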